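Start with what the drawing shows: `CS(=O)(=O)[N:7]=[N+:3]=[N-:4].c1coc([C:9]#[CH:2])c1>>CS(=O)(=O)[n:7]1[n:3][n:4][cH:2][c:9]1-c1ccco1`. N7, at one end of the azide chain, carries the methylsulfonyl group, and N4 stands bare at the other end, with N3 between them. On the alkyne, C9 carries the furan ring and C2 carries a hydrogen. The new bonds are N7-C9 and N4-C2. The product holds a new five-membered ring.

As drawn, from left to right, this step is a 1,3-dipolar cycloaddition of an azide to an alkyne.

What has to be known? How high the climb is, and where the path ends. The forecaster reasoned that the sulfonyl group would make the azide a better acceptor. The forecaster expected both partners to distort toward the bent geometry of the ring. It reasoned that N7 joining C9 would put the sulfonyl group beside the furan ring, and that this would add a cost. It judged that these two effects would pull the barrier in opposite directions. The forecaster reasoned that two pi bonds would be exchanged for two sigma bonds. It expected a strong release of energy from that exchange and from the new ring. It expected the sulfonyl group on the ring nitrogen to take a little of that gain back.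

Which number, though, deserves the name barrier? The terms need fixing before any energy: unless something else is named, an energy here is an electronic energy at ωB97M-V/def2-TZVP on geometries from B3LYP-D3(BJ)/def2-SVP in the gas phase and a barrier is counted from the separated molecules. On those terms the saddle point carries a barrier of 19.5 kcal/mol in electronic energy above the separated molecules at ωB97M-V/def2-TZVP//B3LYP-D3(BJ)/def2-SVP in the gas phase. The blind forecast of 20.0 kcal/mol for the barrier in electronic energy above the separated molecules at ωB97M-V/def2-TZVP//B3LYP-D3(BJ)/def2-SVP in the gas phase proved 0.5 kcal/mol too high, which counts as a hit.

That is a bare electronic figure, so what does zero-point energy do to it? The calculation has a barrier of 20.1 kcal/mol in electronic energy with zero-point energy above the separated molecules at ωB97M-V/def2-TZVP//B3LYP-D3(BJ)/def2-SVP in the gas phase. And enthalpy? Here the count comes to a barrier of 19.8 kcal/mol in enthalpy above the separated molecules at ωB97M-V/def2-TZVP//B3LYP-D3(BJ)/def2-SVP in the gas phase. What of free energy? The saddle point now stands at a barrier of 32.9 kcal/mol in free energy (harmonic, 1 atm) above the separated molecules at ωB97M-V/def2-TZVP//B3LYP-D3(BJ)/def2-SVP in the gas phase.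

Can the soft vibrations be trusted in that figure? The treatment of low modes after Grimme gives each vibration an entropy between that of a harmonic oscillator and that of a free rotor, closer to the rotor the softer the vibration, while zero-point energy and enthalpy stay harmonic. It yields a barrier of 33.8 kcal/mol in free energy (low modes after Grimme, 1 atm) above the separated molecules at ωB97M-V/def2-TZVP//B3LYP-D3(BJ)/def2-SVP in the gas phase.

And the standard state? The harmonic route then arrives at a barrier of 31.0 kcal/mol in free energy (harmonic, 1 M) above the separated molecules at ωB97M-V/def2-TZVP//B3LYP-D3(BJ)/def2-SVP in the gas phase. The Grimme route arrives at a barrier of 31.9 kcal/mol in free energy (low modes after Grimme, 1 M) above the separated molecules at ωB97M-V/def2-TZVP//B3LYP-D3(BJ)/def2-SVP in the gas phase.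

From where should the count start? The partners can also meet before they react, and that gives a second zero. From there the calculation finds a barrier of 25.3 kcal/mol in electronic energy above the complex of the two partners at ωB97M-V/def2-TZVP//B3LYP-D3(BJ)/def2-SVP in the gas phase. The same zero yields a barrier of 28.0 kcal/mol in free energy (harmonic, 1 atm) above the complex of the two partners at ωB97M-V/def2-TZVP//B3LYP-D3(BJ)/def2-SVP in the gas phase.

How far apart do the two zeros lie? Counted from the complex of the two partners the barrier in electronic energy at B3LYP-D3(BJ)/def2-SVP in the gas phase is 8.8 kcal/mol higher than counted from the separated molecules. The depth of the complex is no sharp number here: in a double-zeta basis close partners borrow each other's basis functions, and that lowers both the complex and the transition state by a few kcal/mol against the separated molecules.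

Where does the step lead? The path closes with a reaction energy that comes to -57.4 kcal/mol in electronic energy between the minima at the two ends of the path at ωB97M-V/def2-TZVP//B3LYP-D3(BJ)/def2-SVP in the gas phase. The geometry level shows a reaction energy that comes to -56.8 kcal/mol in electronic energy between the minima at the two ends of the path at B3LYP-D3(BJ)/def2-SVP in the gas phase. The two sides yield a reaction energy that comes to -64.6 kcal/mol in electronic energy between the separate, relaxed molecules of the two sides at ωB97M-V/def2-TZVP//B3LYP-D3(BJ)/def2-SVP in the gas phase. The blind forecast of -47.0 kcal/mol for the reaction energy in electronic energy between the separate, relaxed molecules of the two sides at ωB97M-V/def2-TZVP//B3LYP-D3(BJ)/def2-SVP in the gas phase proved 17.6 kcal/mol too high.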